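In `C[C:7]1=[CH:6][CH:9]=[C:3](c2ccc(Cl)cc2)[CH2:8][S:1](=O)(=O)[CH2:10]1>>C[C:7](/[CH:6]=[CH:9]\[C:3](c1ccc(Cl)cc1)=[CH2:8])=[CH2:10].O=[S:1]=O`, two bonds have to break, C8-S1 and C10-S1, and what has to be made is a new pattern of double bonds along the carbon chain. As drawn, from left to right, this step is a cheletropic loss of sulfur dioxide from a 2,7-dihydrothiepine 1,1-dioxide to a hexa-1,3,5-triene whose middle double bond is cis along the chain. The reactant `C[C:7]1=[CH:6][CH:9]=[C:3](c2ccc(Cl)cc2)[CH2:8][S:1](=O)(=O)[CH2:10]1` is a seven-membered ring of six carbon atoms and one sulfur atom, and S1 carries two doubly bonded oxygen atoms. The two ring neighbours of S1, C8 and C10, are methylene carbons, each bearing two hydrogen atoms. C8 is bonded to C3, a ring carbon that carries a para-chlorophenyl group. C10 is bonded to C7, a ring carbon that carries a methyl group. Between C3 and C7 lie two methine carbons, C9 and C6, each with one hydrogen atom. The ring holds two double bonds, C3-C9 and C6-C7, joined through the single bond C9-C6. With both bonds to sulfur broken, the ring is open and S1 leaves with its two oxygen atoms as `O=S=O`. In the open chain `[CH2:10]=[C:7](C)/[CH:6]=[CH:9]\[C:3](=[CH2:8])c1ccc(Cl)cc1`, C8-C3 rises to a double bond, C9-C6 rises to a double bond and C7-C10 rises to a double bond, while C3-C9 drops to a single bond and C6-C7 drops to a single bond. C8 and C10 are now the terminal methylene ends of the triene. Both barriers are electronic energies in the gas phase, counted from the reactant at its lowest located minimum, on geometries from B3LYP-D3(BJ)/def2-SVP. From M06-2X/def2-TZVP to ωB97M-V/def2-TZVP this step's barrier goes from 37.1 kcal/mol to 39.7 kcal/mol: by +2.6 kcal/mol. Eight of ten of the 109 steps of its class computed alike show a move between +2.5 kcal/mol and +3.0 kcal/mol, with a median of +2.7 kcal/mol: this step lies inside that span. Take the barrier at M06-2X/def2-TZVP of a next step computed alike and add the median of its class; the barrier at ωB97M-V/def2-TZVP should lie within 0.3 kcal/mol of that: eight of ten or more of the counted steps lay inside. With nothing added this step's barriers at M06-2X/def2-TZVP and at ωB97M-V/def2-TZVP lie 2.6 kcal/mol apart; the sum with the median, 39.8 kcal/mol, is 0.1 kcal/mol off, within the allowance. This step is itself among the 109 steps counted.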